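The fork begins with the same two molecules, `C[C:1](=[O:8])[OH:3]` and `C=[C:5](C)[CH:4]=O`. In both channels the carboxyl carbon C1 of the acid takes over the alkenyl carbon C5 from the aldehyde carbon C4, and an oxygen of the acid goes to C4 in exchange. The difference lies in which oxygen that is.

Channel 2 reads `C[C:1](=O)[OH:3].C=[C:5](C)[CH:4]=O>>C=[C:5](C)[C:1](C)=O.O=[CH:4][OH:3]`. Here the hydroxyl oxygen O3 is the one involved. C1-C5 forms and O3-C4 forms, while C5-C4 breaks and C1-O3 breaks. Two molecules come of it, `C=C(C)C(C)=O` and `O=CO`.

Channel 1 reads `C[C:1](O)=[O:8].C=[C:5](C)[CH:4]=O>>C=[C:5](C)[C@:1](C)(O)[O:8][CH:4]=O`. Here the carbonyl oxygen O8 is the one involved. C1-C5 forms, O8-C4 forms and C5-C4 breaks. C1-O8 drops to a single bond, and everything stays in one molecule, `C=C(C)[C@](C)(O)OC=O`. In each channel the four reacting atoms close a ring of four at the saddle point.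

What is open? How far has each changing bond come at each saddle point? How high is each barrier? What do the charges on the four ring atoms look like?

A word on the measures: bond orders are Wiberg bond orders in the IAO basis and charges are IAO charges, at B3LYP-D3(BJ)/def2-SVP on the data set's geometries. For channel 2, C1-C5 has made 42% of its change in bond order at the transition state of channel 2, and O3-C4 has made 50% of its change in bond order. On the two bonds that break, C5-C4 has made 43% of its change in bond order, and C1-O3 has made 61% of its change in bond order. Setting these shares against one another, at the transition state of channel 2, C1-O3 is further along than C1-C5, and C5-C4 and C1-C5 are about equally far along at the transition state of channel 2.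

For channel 1, C1-C5 has made 37% of its change in bond order at the transition state of channel 1, and O8-C4 has made 53% of its change in bond order. The bond that breaks is next: C5-C4 has made 53% of its change in bond order. The calculation finds that at the transition state of channel 1, O8-C4 and C5-C4 are about equally far along. As for the position of the saddle points, the transition state is central in both channels.

Now the energies, for which energies are given in electronic energy at B3LYP-D3/TZVP in the gas phase, unless something else is named, and a barrier is counted from the separate reactants, each as the data set optimised it on its own. The energies are the RGD1 data set's own, at B3LYP-D3/TZVP; the set assigned each saddle point to its reaction with a trained classifier and reports no path followed from any of them at a DFT level; bond orders and charges are ours, at B3LYP-D3(BJ)/def2-SVP on the data set's geometries. On the two barriers, going from channel 1 to channel 2 raises the barrier in electronic energy at B3LYP-D3/TZVP in the gas phase (above the separate reactants, each as the data set optimised it on its own) by 5.1 kcal/mol, from 66.5 kcal/mol to 71.6 kcal/mol. No winner is named among these channels: the data set holds further channels from this reactant that are not told here. On the product sides, the reaction energy in electronic energy at B3LYP-D3/TZVP in the gas phase (between the molecules of the two sides, each as the data set optimised it on its own) on channel 1, -4.7 kcal/mol, is lower than that on channel 2, 1.7 kcal/mol.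

What sets the two saddle points apart? The bond common to both that breaks is C5-C4: the share of its change in bond order that C5-C4 has made at the transition state of channel 2, 43%, is smaller than that at the transition state of channel 1, 53%. At the aldehyde carbon, the charge on C4 at the transition state of channel 1, 0.33 e, and that at the transition state of channel 2, 0.33 e, are about the same. At the alkenyl carbon, the charge on C5 at the transition state of channel 2, -0.07 e, is more positive than that at the transition state of channel 1, -0.10 e. The two oxygens carry -0.51 e on O3 at the transition state of channel 2 and -0.43 e on O8 at the transition state of channel 1. At the carboxyl carbon, the charge on C1 at the transition state of channel 1, 0.52 e, is more positive than that at the transition state of channel 2, 0.47 e. Does the charge on C1 go along with the barrier here? In this pair the lower barrier in electronic energy at B3LYP-D3/TZVP in the gas phase goes with the more positive charge on C1 at the transition state.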